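Start with what the drawing settles. The step as drawn is `c1cncc(/[CH:8]=[CH:2]\[CH:1]=[CH:5]/[CH:7]=[CH2:9])c1>>c1cncc([C@H:8]2[CH2:9][CH:7]=[CH:5][CH:1]=[CH:2]2)c1`. A pyridine ring sits on C8, one end of the triene, and the other end, C9, is a bare methylene end. C2, next to C8, carries only hydrogen. What has to change? C9-C8 forms and a ring closes. C7-C5 and C1-C2 rise to double bonds, while C9-C7, C5-C1 and C2-C8 drop to single bonds.

The step drawn here, read from left to right, is a 6 pi electrocyclic ring closure.

What can the structures alone tell us about the energy? The forecaster reasoned that the pyridine ring should stabilise the open form by conjugation with the triene. It reasoned that this conjugation would remain in part at the saddle point; it expected the conjugation to be cut in the product. The forecaster expected a small barrier increase from that loss. It assumed that the lowest reactant minimum would be more extended than the coiled form that closes, and it expected this conformational cost to add to the counted barrier. The forecaster expected a moderately exothermic closure, with the exothermicity trimmed by the lost conjugation.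

Before any number can mean anything, its terms must be fixed: energies are given in electronic energy at ωB97M-V/def2-TZVP//B3LYP-D3(BJ)/def2-SVP in the gas phase and a barrier is counted from the reactant at its lowest located minimum, unless something else is named. How high, then, is the saddle point? The calculation places it at a barrier of 32.4 kcal/mol at ωB97M-V/def2-TZVP//B3LYP-D3(BJ)/def2-SVP in the gas phase, in electronic energy, above the reactant at its lowest located minimum.

The blind forecast of 31.0 kcal/mol for the barrier in electronic energy above the reactant at its lowest located minimum at ωB97M-V/def2-TZVP//B3LYP-D3(BJ)/def2-SVP in the gas phase came out 1.4 kcal/mol too low, which counts as a hit.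

But is that the barrier a chemist needs? Zero-point energy comes first, with a barrier of 31.8 kcal/mol at ωB97M-V/def2-TZVP//B3LYP-D3(BJ)/def2-SVP in the gas phase, in electronic energy with zero-point energy, above the reactant at its lowest located minimum. Enthalpy comes next, with a barrier of 31.1 kcal/mol at ωB97M-V/def2-TZVP//B3LYP-D3(BJ)/def2-SVP in the gas phase, in enthalpy, above the reactant at its lowest located minimum.

The free energy of activation is the free energy of the saddle point minus that of the reactant, with enthalpy and entropy both counted. The computed value is a barrier of 33.2 kcal/mol at ωB97M-V/def2-TZVP//B3LYP-D3(BJ)/def2-SVP in the gas phase, in free energy (harmonic, 1 atm), above the reactant at its lowest located minimum. Does the standard state matter? The other one gives a barrier of 33.2 kcal/mol at ωB97M-V/def2-TZVP//B3LYP-D3(BJ)/def2-SVP in the gas phase, in free energy (harmonic, 1 M), above the reactant at its lowest located minimum. And the low modes? Their separate treatment gives a barrier of 32.9 kcal/mol at ωB97M-V/def2-TZVP//B3LYP-D3(BJ)/def2-SVP in the gas phase, in free energy (low modes after Grimme, 1 atm), above the reactant at its lowest located minimum. With the other standard state, the result is a barrier of 32.9 kcal/mol at ωB97M-V/def2-TZVP//B3LYP-D3(BJ)/def2-SVP in the gas phase, in free energy (low modes after Grimme, 1 M), above the reactant at its lowest located minimum.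

One question remains: where does the count begin? The path has a starting minimum of its own, and from that point the calculation has a barrier of 25.8 kcal/mol at ωB97M-V/def2-TZVP//B3LYP-D3(BJ)/def2-SVP in the gas phase, in electronic energy, above the minimum at the reactant end of the path.

Where does the step lead? The closure has a reaction energy of -18.4 kcal/mol at ωB97M-V/def2-TZVP//B3LYP-D3(BJ)/def2-SVP in the gas phase, in electronic energy, between the reactant and the product, each at its lowest located minimum.

The blind forecast of -12.0 kcal/mol for the reaction energy in electronic energy between the reactant and the product, each at its lowest located minimum at ωB97M-V/def2-TZVP//B3LYP-D3(BJ)/def2-SVP in the gas phase came out 6.4 kcal/mol too high.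

The path shows a reaction energy of -25.0 kcal/mol at ωB97M-V/def2-TZVP//B3LYP-D3(BJ)/def2-SVP in the gas phase, in electronic energy, between the minima at the two ends of the path. It also shows a reaction energy of -20.3 kcal/mol at B3LYP-D3(BJ)/def2-SVP in the gas phase, in electronic energy, between the minima at the two ends of the path.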